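What could the forecaster see, and what not? It had the two drawn structures, the list of bonds that change, and the setting of the calculation. It had no length, no bond order and no energy.

What do the structures show? The reactant is `CNc1cc[nH]n1`, with labels `c1c[c:4]([NH:9][CH3:3])[n:6][nH]1`. A five-membered ring holds two neighbouring nitrogen atoms, and the ring carbon C4 carries an outside nitrogen, N9, which bears one hydrogen and the methyl carbon C3. C4 is also bonded to the ring nitrogen N6. The product is `[H]/N=c1\cc[nH]n1C`, with labels `[H]/[N:9]=[c:4]1\cc[nH][n:6]1[CH3:3]`. There the methyl group stands on N6, and N9 keeps only its hydrogen and is drawn with a double bond to C4. Between the two pictures C3-N9 breaks and C3-N6 forms. The reacting atoms C3, N9, C4 and N6 make a ring of four atoms at the transition state.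

How high did the forecaster think the barrier would be? The forecaster pictured a tight four-centre arrangement with the methyl carbon partly bonded to both nitrogen atoms. It reasoned that a methyl group shifting in this manner would get no help from a neighbouring lone pair, and that the orbital arrangement would be unfavourable. The forecaster judged such alkyl shifts between nitrogen atoms to be harder than the corresponding proton shifts. The barrier was therefore expected to be very large.

Where did the forecaster place the transition state? The forecaster argued that the product gives up the ring stabilisation of the reactant and should lie above it. It reasoned that the transition state should therefore be displaced toward the product, and it called the position late. The forming bond was expected to be the shorter of the two partial bonds, and both were expected to be stretched as for a methyl group bridging two nitrogen atoms.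

On what footing do the numbers stand?

The saddle point and the energies at B97-D3/def2-mSVP are those of the data set of Grambow, Pattanaik and Green: electronic energies in the gas phase, each side as the set optimised it. The set checked that the motion of the imaginary mode fits the bonds that change and reports no path followed down from the saddle point. Bond orders (Wiberg, IAO basis) and IAO charges are ours, at B3LYP-D3(BJ)/def2-SVP on the set's geometries, as is any energy named at that level.

What does the saddle point look like? The methyl carbon is bonded to N9 at the outside of the ring, and the calculation gives C3-N9 at 1.46 Å in the reactant. The new bond to the ring nitrogen comes out with C3-N6 at 1.46 Å in the product. Between these two pictures stands the saddle point, for which the calculation gives 2.20 Å for C3-N6 and 2.31 Å for C3-N9 at the transition state. The motion there has a single imaginary frequency of 533i cm-1.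

How far has each bond come? The bond orders at the saddle point are a bond order of 0.40 for C3-N6 at the transition state and a bond order of 0.47 for C3-N9. In shares of the whole change: C3-N6 has made 39% of its change in bond order, and C3-N9 has made 55% of its change in bond order. Over both bonds, on average the two forming and breaking bonds stand at 47% of their change in bond order. The two bonds from C4 to its nitrogen neighbours show a bond order of 1.39 for N9-C4 and a bond order of 1.34 for C4-N6.

Where does the charge sit? For the nitrogen that gives up the methyl group the calculation gives a charge of -0.35 e on N9 in the reactant and a charge of -0.52 e on N9 at the transition state. The methyl carbon itself carries a charge of -0.27 e on C3 in the reactant and a charge of -0.25 e on C3 at the transition state.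

How high is the climb? The calculation gives a barrier of 78.7 kcal/mol above the reactant. Between the two sides it gives a reaction energy of 16.3 kcal/mol. For the way back it gives a reverse barrier of 62.4 kcal/mol above the product.

What became of each item? On the barrier: the blind forecast of 64.0 kcal/mol for the barrier was 14.7 kcal/mol too low. On the forming bond: the blind forecast of 2.05 Å for C3-N6 at the transition state was 0.15 Å too short, which counts as a hit. On the breaking bond: the forecast of 2.12 Å for C3-N9 was 0.19 Å too short. On the position of the saddle point: the blind forecast that the transition state would be late does not hold: the saddle point is central.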